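Student: Looking only at the drawn structures of this hydrogen shift, how high is the barrier, and where does the hydrogen sit at the saddle point?

Tutor: Let us begin where a forecaster began who had only the drawings. The forecaster thought at once of a hydrogen wandering from one end of a five-carbon chain to the other inside a cyclohexadiene ring. Here is the reaction with labels on the reacting atoms: `N#Cc1cccc([C@H:9]2C[CH:2]=[CH:1][CH:7]=[CH:5]2)c1>>N#Cc1cccc([C:9]2=[CH:5][CH:7]=[CH:1][CH2:2]C2)c1`. In the reactant `N#Cc1cccc([C@@H:9]2[CH:5]=[CH:7][CH:1]=[CH:2]C2)c1` the hydrogen H9 stands on C9. C9 is a saturated ring carbon that also carries the cyanophenyl group. From C9 the chain runs through C5, C7 and C1 to C2. In the step H9-C9 breaks and H9-C2 forms. In the drawings C9-C5 rises to a double bond and C5-C7 drops to a single bond. Likewise C7-C1 rises to a double bond and C1-C2 drops to a single bond. The product is `N#Cc1cccc([C:9]2=[CH:5][CH:7]=[CH:1][CH2:2]C2)c1`, in which C9 has become an alkene carbon next to the aryl ring.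

Now the reasoning toward the guesses. The forecaster reasoned that the hydrogen would be partly bonded to both carbons at the saddle point, with no intermediate on the way. It reasoned that the aryl ring would join the conjugated system only in the product, so that the step should release energy. The forecaster argued that the aryl group would also stabilise the delocalised character developing at C9, and that this should bring the barrier below that of an unsubstituted ring. Even so, it expected a slow process, since the hydrogen would have to cross a long distance while the ring puckered to bring C9 and C2 close. For the geometry, the forecaster pictured the hydrogen roughly midway between the two carbons. It thought that the energy released would pull the saddle point somewhat toward the reactant, so that the breaking bond should be the shorter of the two. Its final guess for the look of the transition state was central.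

Then the calculation, starting with the geometry. Before the shift begins, the optimised structure has an H9-C9 distance of 1.11 Å at the reactant end of the path. At the top of the path the same bond is stretched, with an H9-C9 distance of 1.51 Å at the transition state. The forecast of 1.40 Å for H9-C9 was 0.11 Å too short, which counts as a hit. On the receiving side the saddle point shows an H9-C2 distance of 1.54 Å. As for that contact, the forecast of 1.47 Å for H9-C2 was 0.07 Å too short, which counts as a hit. Once the transfer is finished the calculation finds an H9-C2 distance of 1.11 Å at the product end of the path.

How far have the bonds come at that point? A word on the measures is needed here: the charges are IAO charges and the bond orders are of Wiberg's kind, in the IAO basis, at B3LYP-D3(BJ)/def2-SVP. For the bond being given up, H9-C9 stands at 52% of its change in bond order at the transition state. For the new one, H9-C2 stands at 44% of its change in bond order. Averaging over the pair, the two forming and breaking bonds have made 48% of their change in bond order on average. The carbon chain at the same point has C9-C5 with a bond order of 1.31, C5-C7 with a bond order of 1.49 and C7-C1 with a bond order of 1.41. Its remaining link is C1-C2 with a bond order of 1.42. Regarding the course of these changes, along the path the bonds change in one stage. On the place of the saddle point along the path, the blind forecast that the transition state would be central holds: the saddle point is central.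

Your question about the height remains. The convention comes in one sentence: what follows is free energy (harmonic, 1 atm) at M06-2X/def2-TZVP on geometries from B3LYP-D3(BJ)/def2-SVP in the gas phase wherever nothing else is named, with each barrier counted from the minimum at the reactant end of the path. Across the step as a whole the computed result is a reaction energy of -3.8 kcal/mol in free energy (harmonic, 1 atm) between the minima at the two ends of the path at M06-2X/def2-TZVP//B3LYP-D3(BJ)/def2-SVP in the gas phase. The climb itself comes out as a barrier of 38.2 kcal/mol in free energy (harmonic, 1 atm) above the minimum at the reactant end of the path at M06-2X/def2-TZVP//B3LYP-D3(BJ)/def2-SVP in the gas phase. The blind forecast of 34.0 kcal/mol for the barrier in free energy (harmonic, 1 atm) above the minimum at the reactant end of the path at M06-2X/def2-TZVP//B3LYP-D3(BJ)/def2-SVP in the gas phase was 4.2 kcal/mol too low.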